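`CO[C:11]1=[CH:5][C@H:2]2[C:1](=O)[O:3][C@:9]1(C(F)(F)F)[CH:10]=[CH:7]2`

For four bicyclic lactones that differ in the group on C11, the first of them being `CO[C:11]1=[CH:5][C@@H:2]2[CH:7]=[CH:10][C@@:9]1(C(F)(F)F)[O:3][C:1]2=O`, how high is the barrier to the loss of carbon dioxide, and which other quantity changes from member to member along with it?

In every member C9 carries a trifluoromethyl group and the ring oxygen O3, while C2 carries a hydrogen and the carbonyl carbon C1. The group that varies sits on C11, an alkene carbon joined directly to C9 and double-bonded to C5. C5 is joined to C2, so C5 lies between C11 and C2. On the other side, the alkene C7-C10 links C2 and C9. The varied group therefore stands on the atom next to C9, and it is separated from C2 by two bonds.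

The methoxy member, with its reacting atoms labelled, is drawn here as it goes to its products: `CO[C:11]1=[CH:5][C@H:2]2[C:1](=O)[O:3][C@:9]1(C(F)(F)F)[CH:10]=[CH:7]2>>O=[C:1]=[O:3].CO[c:11]1[c:9](C(F)(F)F)[cH:10][cH:7][cH:2][cH:5]1`. Two bonds break, C2-C1 and C9-O3. Carbon dioxide leaves, and within it O3-C1 gains double-bond character. What remains is a benzene ring that bears the trifluoromethyl group and the varied group on neighbouring carbons. The same two bonds break in the methyl member `CC1=C[C@@H]2C=C[C@@]1(C(F)(F)F)OC2=O`, the hydroxymethyl member `O=C1O[C@]2(C(F)(F)F)C=C[C@H]1C=C2CO` and the trifluoromethyl member `O=C1O[C@]2(C(F)(F)F)C=C[C@H]1C=C2C(F)(F)F`.

The drawn structures sort the members by the atom bound to C11. In the methoxy member that atom is an oxygen; in the other three it is a carbon. That carbon bears three hydrogens in the methyl member, two hydrogens and a hydroxyl group in the hydroxymethyl member, and three fluorines in the trifluoromethyl member. The trifluoromethyl member thus has one kind of group on both C9 and C11.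

What do the barriers look like? Energies need a common footing, and here barriers are counted from the reactant at its lowest located minimum; unless something else is named they are given in electronic energy, in the gas phase, at ωB97M-V/def2-TZVP//B3LYP-D3(BJ)/def2-SVP. The four saddle points then give the following sequence of climbs. In rising order of the barrier in electronic energy above the reactant at its lowest located minimum at ωB97M-V/def2-TZVP//B3LYP-D3(BJ)/def2-SVP in the gas phase: the trifluoromethyl member, 20.9 kcal/mol, and the hydroxymethyl member, 21.5 kcal/mol, and the methyl member, 21.6 kcal/mol, about the same; the methoxy member, 23.0 kcal/mol. The four members span a range of 2.1 kcal/mol between the lowest and the highest value of the barrier in electronic energy above the reactant at its lowest located minimum at ωB97M-V/def2-TZVP//B3LYP-D3(BJ)/def2-SVP in the gas phase in the series.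

Three questions come next, one quantity at a time: the reaction energy, the two breaking bonds at the saddle point, and the charges on their atoms.

Does the reaction energy change from member to member along with the barrier? The loss of carbon dioxide carries a reaction energy of -45.2 kcal/mol in electronic energy between the separate, relaxed molecules of the two sides at ωB97M-V/def2-TZVP//B3LYP-D3(BJ)/def2-SVP in the gas phase for the methoxy member. Beside it stands a reaction energy of -44.6 kcal/mol in electronic energy between the separate, relaxed molecules of the two sides at ωB97M-V/def2-TZVP//B3LYP-D3(BJ)/def2-SVP in the gas phase for the methyl member. The third lactone has a reaction energy of -44.8 kcal/mol in electronic energy between the separate, relaxed molecules of the two sides at ωB97M-V/def2-TZVP//B3LYP-D3(BJ)/def2-SVP in the gas phase for the hydroxymethyl member. The remaining one has a reaction energy of -45.7 kcal/mol in electronic energy between the separate, relaxed molecules of the two sides at ωB97M-V/def2-TZVP//B3LYP-D3(BJ)/def2-SVP in the gas phase for the trifluoromethyl member.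

The saddle points themselves come next, and their description rests on one convention: the bond orders are of Wiberg's kind, in the IAO basis and the charges are IAO charges, at B3LYP-D3(BJ)/def2-SVP. What lengths do the two breaking bonds reach there? The optimised structures have 1.74 Å for C2-C1 and 1.93 Å for C9-O3 at the transition state of the methoxy member and 1.75 Å for C2-C1 and 1.92 Å for C9-O3 at the transition state of the methyl member. They continue with 1.75 Å for C2-C1 and 1.91 Å for C9-O3 at the transition state of the hydroxymethyl member and 1.78 Å for C2-C1 and 1.90 Å for C9-O3 at the transition state of the trifluoromethyl member.

Which of the two bonds has come further? At the transition state of the methoxy member, C2-C1 is less advanced than C9-O3. At the transition state of the methyl member, C9-O3 is further along than C2-C1, and at the transition state of the hydroxymethyl member, C9-O3 is further along than C2-C1.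

Where on the path do the saddle points lie? The transition state of the methoxy member is early, and the transition state of the methyl member is early. The transition state of the hydroxymethyl member is early, while the transition state of the trifluoromethyl member is central.

Which charges sit on C9 and O3, the two ends of the carbon-oxygen bond that breaks? The optimised structures carry C9 with a charge of 0.12 e at the transition state of the methoxy member beside O3 with a charge of -0.40 e. Next comes C9 with a charge of 0.13 e at the transition state of the methyl member beside O3 with a charge of -0.40 e. Then stands C9 with a charge of 0.13 e at the transition state of the hydroxymethyl member beside O3 with a charge of -0.40 e. The remaining pair is C9 with a charge of 0.14 e at the transition state of the trifluoromethyl member beside O3 with a charge of -0.38 e.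

And which charges sit on C2 and C1, the two ends of the carbon-carbon bond that breaks? The calculation has C2 with a charge of -0.17 e at the transition state of the methoxy member beside C1 with a charge of 0.53 e. Next comes C2 with a charge of -0.17 e at the transition state of the methyl member beside C1 with a charge of 0.53 e. Then stands C2 with a charge of -0.17 e at the transition state of the hydroxymethyl member beside C1 with a charge of 0.53 e. The remaining pair is C2 with a charge of -0.18 e at the transition state of the trifluoromethyl member beside C1 with a charge of 0.53 e.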